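`COC(=O)[N:5]=[N+:1]=[N-:8].CS(=O)(=O)/[CH:3]=[CH:6]/C>>COC(=O)[N:5]1[N:1]=[N:8][C@@H:3](S(C)(=O)=O)[C@@H:6]1C`

`COC(=O)[N:5]=[N+:1]=[N-:8].C/[CH:6]=[CH:3]/C>>COC(=O)[N:5]1[N:1]=[N:8][C@H:3](C)[C@H:6]1C`

The pair shown is made of two reactions of a single class: each time, from left to right as drawn, a 1,3-dipolar cycloaddition of an azide to an alkene.

The methylsulfonyl member and the methyl member start from the same azide on the left-hand side: a chain of the three nitrogen atoms N5, N1 and N8, with an ester group on N5, a formal positive charge on N1 and a formal negative charge on N8. The partner of the azide in each reaction is an alkene with the double bond C6-C3 and a methyl group on C6. The right-hand side of each reaction is one molecule, with a five-membered ring of N5, N1, N8, C3 and C6. Two new bonds stand in that ring: N5-C6 forms and N8-C3 forms. C6-C3 drops to a single bond, and N5-N1 drops to a single bond. The formal charges on N1 and N8 are gone. The one group that is changed stands on C3: a methylsulfonyl group, bonded through its sulfur, in the methylsulfonyl member, and a methyl group in the methyl member. On both sides of each reaction this group sits directly on C3, an atom whose bonds change, and next to C6; in the ring it is also next to N8.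

A difference of 1.0 kcal/mol or less is too close to call; above that, the lower reaction energy is the more negative or less positive one; one definition serves both members: right-hand side less left-hand side, taken between the separate, relaxed molecules of the two sides; what is compared throughout is the electronic reaction energy at B3LYP-D3(BJ)/def2-SVP; in the solvent model no structure is relaxed again: reactants and products stand as optimised in the gas phase.

The methylsulfonyl member's reaction energy in the gas phase amounts to -32.0 kcal/mol, the methyl member's to -31.1 kcal/mol; the two differ by 0.9 kcal/mol: too close to call.

The reaction energies in a conductor-like polarizable continuum model of acetonitrile are -31.3 kcal/mol (the methylsulfonyl member) and -33.7 kcal/mol (the methyl member); the two differ by 2.4 kcal/mol, with the methyl member the lower.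

Subtracting the methylsulfonyl member's reaction energy from the methyl member's gives the energy of a formal exchange: the methyl member's reaction forwards, the methylsulfonyl member's backwards.

On going from the gas phase to the conductor-like model of acetonitrile the reaction energy of the methylsulfonyl member shifts by +0.7 kcal/mol, the one of the methyl member by -2.6 kcal/mol: the difference goes from +0.9 kcal/mol to -2.4 kcal/mol, a change of 3.3 kcal/mol.

From 758 reactions of this class 837 pairs were formed and counted: 0.5 kcal/mol is the median size of a difference's change, 1.0 kcal/mol that of a reaction energy's shift; in eight pairs out of ten the change is 1.3 kcal/mol or less; 574 pairs can be ranked in the gas phase, and in the conductor-like model of acetonitrile the ranking is unchanged in 505, reversed in 8 and lost, as too close, in 61; the pairs counted for the class include this pair.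

For a pair of the class that was not counted, the difference in the gas phase is kept as the estimate in the conductor-like model of acetonitrile, with 1.3 kcal/mol either way covering eight cases out of ten; the lower member stays the lower in 505 of 574 pairs that can be ranked; single reaction energies are shifted at least twice as much, 1.0 kcal/mol against 0.5 kcal/mol in the median; the counts compare one setting with the other and give no verdict on the continuum model.

Carried over unchanged, this pair's difference would be off by 3.3 kcal/mol, outside the 1.3 kcal/mol allowed; the call is too close in the gas phase; in the conductor-like model of acetonitrile the lower reaction energy belongs to the methyl member.

How often such an estimate holds was counted on some computed cases of the class; for further cases it may hold less often.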